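`C=[C:9]([O:1]C)/[CH:2]=[CH:5]\N`

Four atoms make up the ring in which the bonds change: O1, C9, C2 and C5. In the reactant `C=[C:9]([O:1]C)/[CH:2]=[CH:5]\N` the methoxy oxygen O1 is bonded to C9, C9 is joined to C2 by a single bond, and C2 is joined to C5 by a double bond. O1 and C5 are the two members of the ring that are not bonded to each other.

What has to change to give the product `C=[C:9]=[CH:2][C@@H:5](N)[O:1]C`? C5-O1 forms and C9-O1 breaks, so the methoxy group stands on the other end of the three-carbon unit. C2-C5 drops to a single bond. C9-C2 rises to a double bond.

Which groups sit on the reacting atoms? C9 carries a terminal methylene group through a double bond that is drawn on both sides, so in the product C9 holds two double bonds. C5 carries the amino group and one hydrogen, and in the product it has four different neighbours. O1 keeps its methyl group throughout.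

How close is the oxygen to each of its two carbon partners at the saddle point?

The saddle point and the energies are the RGD1 data set's: electronic energies at B3LYP-D3/TZVP in the gas phase, each side as the set optimised it. The set assigned the saddle point to this reaction with a trained classifier and reports no path followed from it at a DFT level. Bond orders (Wiberg, IAO basis) and IAO charges are ours, at B3LYP-D3(BJ)/def2-SVP on the set's geometries.

The optimised saddle point has 2.23 Å for C5-O1 and 2.16 Å for C9-O1 at the transition state. The oxygen is thus held between the two ends of the carbon chain.

How far has each of these two bonds come in terms of bond order? On the old bond, C9-O1 has made 70% of its change in bond order. On the new one, C5-O1 has made 29% of its change in bond order. Set side by side, at the transition state, C9-O1 is further along than C5-O1.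

What has become of the carbon skeleton between them? The computed bond orders show C9-C2 with a bond order of 1.56 at the transition state and C2-C5 with a bond order of 1.22.

Does the saddle point look like the reactant or like the product? Here the two forming and breaking bonds have made 50% of their change in bond order on average at the transition state, and the transition state is central.

How high is the climb for moving a methoxy group around a four-membered ring? The calculation finds a 73.7 kcal/mol barrier above the reactant.

How do the two sides compare? The step has a reaction energy of 23.8 kcal/mol.

What does the way back cost? For the back reaction there is a reverse barrier above the product that comes to 49.9 kcal/mol.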